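Start with the groups that sit on and next to the reacting atoms, as you can read them off this drawing: `CC(C)C[C:9](C)(C)[C:1](=O)[N:2]=[N+:7]=[N-:6]>>CC(C)C[C:9](C)(C)[N:2]=[C:1]=O.[N:7]#[N:6]`. As drawn, from left to right, this step is a Curtius rearrangement. What do you have on the left? One molecule, an acyl azide: C1 is a carbonyl carbon, and the chain of nitrogen atoms on it runs N2, N7, N6, with a positive formal charge on N7 and a negative one on N6. And what is C9? A quaternary carbon, bonded to C1 and bearing two methyl groups and an isobutyl group. What do you have on the right? Two neutral molecules: an isocyanate, in which N2 stands between C9 and C1, and a nitrogen molecule made of N7 and N6. Which bond is new on the product side? C9-N2 forms. Which bonds are gone? C9-C1 breaks, and N2-N7 breaks. Now look at two bonds that you find drawn on both sides. C1-N2, single in the azide, rises to a double bond in the isocyanate. N7-N6, double in the azide, rises to a triple bond in the nitrogen molecule. Each reaction energy is the difference between the separate, relaxed molecules of the two sides: what the product side has, less what the reactant side has; in this class one molecule becomes two; energies, geometries and harmonic frequencies alike come from B3LYP-D3(BJ)/def2-SVP, gas phase; each species counts as an ideal gas at 1 atm, 298.15 K. This step has an electronic reaction energy of -44.9 kcal/mol; in free energy it stands at -58.1 kcal/mol: a correction of -13.2 kcal/mol. One molecule ends as two, so vibration has turned into free motion: the entropy term alone comes to -11.5 kcal/mol; the rest of the correction, -1.7 kcal/mol, is zero-point energy and thermal enthalpy. Class aside, over 8,144 computed steps in which one molecule becomes two, none larger than 24 non-hydrogen atoms, the middle one of the corrections is -15.1 kcal/mol; four in five stay between -17.1 kcal/mol and -13.3 kcal/mol; for a similar step of a class not counted here: take 15.1 kcal/mol off its electronic reaction energy; margin 2.0 kcal/mol. That margin comes from the steps counted, most of which lose a small molecule, and does not hold for every class: many steps that split a molecule take off about 18 kcal/mol. Narrowed to this class (224 counted steps) the median correction is -12.7 kcal/mol and four in five fall between -13.3 kcal/mol and -12.0 kcal/mol; this step lies inside that range. On a further step of the class the estimate of the reaction energy in free energy is its electronic reaction energy less 12.7 kcal/mol, give or take 0.7 kcal/mol (how far that range reaches from its median); the margins told here describe the correction's spread, not the reaction energy's accuracy. Worked on this step, the rule by the count of molecules gives -60.0 kcal/mol; computed: -58.1 kcal/mol; 1.9 kcal/mol apart, inside the count's margin of 2.0 kcal/mol. Worked with the class's median, -44.9 kcal/mol less 12.7 kcal/mol comes to -57.6 kcal/mol, 0.5 kcal/mol from the computed -58.1 kcal/mol, inside the class's margin of 0.7 kcal/mol; here the class's rule comes nearer. With the geometries unchanged, a better level, ωB97M-V/def2-TZVP, gives this step an electronic reaction energy of -54.3 kcal/mol.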